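Let us look at what sits on the reacting atoms of `[n:11]1[n:5][c:4](-c2ccc(C(=O)N[C@H](CCO)CC(C)C)cc2)[n:9][n:2][c:1]1C.O([CH:8]=[CH2:6])C>>[C@@:4]12(c3ccc(cc3)C(N[C@H](CCO)CC(C)C)=O)[N:9]=[N:2][C@:1]([N:11]=[N:5]2)([C@H:8]([CH2:6]1)OC)C`. On the substrate, C1 bears a methyl group and C4 bears the phenyl ring with its para amide. On the methyl vinyl ether, C8 bears the methoxy group and C6 is the methylene end. In kind, the step is a cycloaddition of an alkene to a tetrazine, as far as the bicycle that still holds nitrogen. Two bonds form, C4-C6 and C1-C8. Between the drawn sides, C6-C8 turns into a single bond, while N2-N9 and N5-N11 rise to double bonds.

What should we make of these groups? The forecaster saw the structures, the bonds that change, the method and what was asked, and no number. The forecaster reasoned that the methoxy group would make C6 the nucleophilic end of the alkene. It judged C4 the more electrophilic ring carbon, since the aryl ring there should withdraw mildly and the methyl group on C1 should donate, but that reasoning is mistaken, as a π acceptor on one end of a diene tends to make the far end, here C1, the more electrophilic one. The forecaster expected a short C4-C6 contact at the transition state and a clearly longer C1-C8 contact. The forecaster reasoned that the methoxy group would lower the barrier. It expected the methyl and aryl groups on the ring to raise it somewhat. Energies and geometries were obtained with the neural network potential OrbMol v2. The potential aims to copy ωB97M-V/def2-TZVPD. A small network trained on related steps at the potential's target DFT level corrected both geometries and energies.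

Now we turn to the transition state. The saddle point shows a C4-C6 distance of 1.99 Å and C1-C8 at 2.19 Å. The forecast of 2.05 Å for C4-C6 was 0.06 Å too long. As for the other contact, the forecast of 2.40 Å for C1-C8 proved 0.21 Å too long.

How far have the bonds changed in that picture? Bond orders (Wiberg) and charges were taken from GFN2-xTB. The two new bonds carry a bond order of 0.42 for C4-C6 in the transition state and a bond order of 0.27 for C1-C8. The alkene bond has a bond order of 1.42 for C6-C8. In the ring we read a bond order of 1.55 for N2-N9 and a bond order of 1.56 for N5-N11. In the product we find C4-C6 at 1.55 Å at the product end and C1-C8 measuring 1.56 Å at the path's end.

Which way does charge move between the two molecules? The methyl vinyl ether has given up electron density at the saddle point, and the substrate has taken up electron density at the saddle point.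

Now for the height of the step. Energies are gas-phase electronic energy, measured from the separated molecules. The climb comes out as an activation barrier of 15.8 kcal/mol. The blind guess of 11.0 kcal/mol for the barrier turned out 4.8 kcal/mol too low. For the step as a whole we have a -16.5 kcal/mol reaction energy between the separate, relaxed molecules of both sides. The path was traced from one initial conformer.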